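In `[H]/N=C1\O[C:9](C)(C)[CH:8]1[C-:4]=[NH2+:7]>>[H]/N=C1\O[C:9](C)(C)[C:4]([NH2:7])=[CH:8]1`, the bond to be made is C9-C4 and the bond to be broken is C9-C8. The bonds that change in this step: a carbon-carbon bond forms, a carbon-carbon bond breaks, a carbon-carbon single bond becomes a double bond and a carbon-nitrogen double bond becomes a single bond; the members of its class, steps that start from one molecule, drawn from a public data set and recomputed here, share this pattern. Membership goes by the changing bonds and by which of them share an atom, not by what else the molecule bears; the largest member has 10 non-hydrogen atoms.

What is the reactant? It is a neutral molecule built on a four-membered ring of an imino carbon, an oxygen, C9 and C8, and the imino group on that unlabelled carbon bears one hydrogen.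

What sits at the reacting atoms? C9 bears two methyl groups and is bonded to the ring oxygen. C8 bears one hydrogen and is bonded to the imino carbon. Outside the ring, C8 carries C4, which has a formal negative charge and a double bond to N7. N7 bears two hydrogens and a formal positive charge.

Which atoms do the changing bonds share? C9 is common to C9-C4 and C9-C8, C8 to C9-C8 and C4-C8, and C4 to C9-C4, C4-C8 and C4-N7.

What is new in the product `[H]/N=C1/[CH:8]=[C:4]([NH2:7])[C:9](C)(C)O1`? C9-C4 closes a five-membered ring. C4-C8 rises to a double bond inside that ring. C4-N7 drops to a single bond, which leaves an amino group on C4, and the formal charges on C4 and N7 are gone.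

Barriers from the minimum at the reactant end of the path, in electronic energy, in the gas phase, on geometries optimised at B3LYP-D3(BJ)/def2-SVP.

From M06-2X/def2-TZVP to ωB97M-V/def2-TZVP this step's barrier goes from 37.1 kcal/mol to 38.5 kcal/mol: by +1.4 kcal/mol. The class's own record, 137 steps computed alike: a median move of +2.1 kcal/mol, eight of ten from +1.2 kcal/mol to +2.8 kcal/mol: this step lies inside that span. What carries over to a next step computed alike is the barrier at M06-2X/def2-TZVP plus the class's median, with an allowance of 0.9 kcal/mol, as an estimate of the barrier at ωB97M-V/def2-TZVP: in the class itself that held for eight of ten or more of the steps. This step itself: 37.1 kcal/mol at M06-2X/def2-TZVP against 38.5 kcal/mol at ωB97M-V/def2-TZVP, 1.4 kcal/mol apart; with the median added 39.2 kcal/mol, 0.7 kcal/mol apart: within the allowance. The 137 steps counted include this step.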